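Let us put the step on the board: `C[C:9](=O)[CH2:5]/[C:2](N)=[CH:7]/C>>C[C:9](=O)[CH:7](C)[C:2](N)=[CH2:5]`.

Looking at it, the forecaster pictured an acyl group walking across a three-carbon chain. We read off the drawn structures that C9-C7 forms and C5-C9 breaks, while C5-C2 rises to a double bond and C2-C7 drops to a single bond. The forecaster pictured a four-membered cyclic arrangement with C9 partly bonded to both C5 and C7 and C2 at the hinge. It reasoned that the amino group on C2 would make C7 electron-rich and that the carbonyl would make C9 electrophilic. To the forecaster the acyl carbon could be shared between C5 and C7 with charge separation absorbed at both ends. Even so, the forecaster judged a four-membered cycle a costly route for a neutral shift with the bonding at C9 poorly directed. It expected a barrier above that of an ordinary pericyclic rearrangement and below that of a simple homolysis. The forecaster assumed that reactant and product would lie close in energy, and it reasoned that the cyclic arrangement would look symmetric. The transition state should then be central, with C5-C9 and C9-C7 of similar length. Both bonds should be stretched, and the forecaster expected C5-C9 to be slightly the shorter of the two since the acyl carbon would depart reluctantly from the carbon bearing the emerging double bond.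

Now let us turn to the calculation, and we begin with the bond that goes. The optimised reactant has C5-C9 at 1.53 Å at the reactant end of the path. Next comes C5-C9 at 1.94 Å at the transition state. The forecast of 2.05 Å for C5-C9 came out 0.11 Å too long, which counts as a hit.

Now the other side of C9. In the product the new bond stands as C9-C7 at 1.54 Å at the product end of the path. Going back along the path, the calculation has C9-C7 at 1.93 Å at the transition state. The forecast of 2.15 Å for C9-C7 came out 0.22 Å too long. Set side by side, C9-C7 at the transition state, 1.93 Å, and C5-C9, 1.94 Å, are about the same.

Lengths alone leave us wanting the electronic picture of the ring, so we fix our terms: charges are IAO charges and bond orders are Wiberg bond orders in the IAO basis, at B3LYP-D3(BJ)/def2-SVP. Around the ring of four atoms we find C9-C7 with a bond order of 0.52 at the transition state and C5-C9 with a bond order of 0.53. The two bonds through C2 stand as C5-C2 with a bond order of 1.19 and C2-C7 with a bond order of 1.17.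

How far has each bond travelled? Here C9-C7 has covered 55% of the way to its product bond order, and C5-C9 has covered 46% of the way to its product bond order. On average the two forming and breaking bonds stand at 50% of their change in bond order, with a synchronicity of 0.91 at the transition state. Along the path the bonds change in one stage. As to the place of the transition state on the path, the blind forecast that the transition state would be central holds: the transition state is central.

That leaves the height of the climb, and we need our convention on the board: unless something else is named, an energy here is an electronic energy at M06-2X/def2-TZVP on geometries from B3LYP-D3(BJ)/def2-SVP in the gas phase, and a barrier is counted from the minimum at the reactant end of the path. The step as a whole comes with a 1.3 kcal/mol reaction energy in electronic energy between the minima at the two ends of the path at M06-2X/def2-TZVP//B3LYP-D3(BJ)/def2-SVP in the gas phase. For the climb itself we write the three values in a row. On the geometries optimised at B3LYP-D3(BJ)/def2-SVP, the saddle point's and those of the minima on both sides, the barrier in electronic energy above the minimum at the reactant end of the path in the gas phase comes to 51.3 kcal/mol at B3LYP-D3(BJ)/def2-SVP, 54.2 kcal/mol at ωB97M-V/def2-TZVP and 53.7 kcal/mol at M06-2X/def2-TZVP. The blind forecast of 39.0 kcal/mol for the barrier in electronic energy above the minimum at the reactant end of the path at M06-2X/def2-TZVP//B3LYP-D3(BJ)/def2-SVP in the gas phase came out 14.7 kcal/mol too low.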